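The question is which bonds change in the step `O=[S@@:4]1[CH2:2][CH:9]=[CH:3][CH2:7][O:6]1>>O=[S:4]=[O:6].[CH2:2]=[CH:9][CH:3]=[CH2:7]` and how high its barrier is.

The bonds change in a ring of six reacting atoms at the saddle point, S4, C2, C9, C3, C7 and O6, and this transition state is endo. The reactant `O=[S@@:4]1[CH2:2][CH:9]=[CH:3][CH2:7][O:6]1` is drawn as a six-membered ring of one sulfur, one oxygen and four carbons. Read around that ring, S4 is bonded to C2, C2 to C9, C9 to C3 by a double bond, C3 to C7, C7 to O6 and O6 back to S4, and S4 also bears an oxo oxygen outside the ring. The products are drawn as sulfur dioxide `O=[S:4]=[O:6]` and butadiene `[CH2:2]=[CH:9][CH:3]=[CH2:7]`, so the ring has to open at two places. Sulfur dioxide takes S4, O6 and the oxo oxygen, and butadiene takes the four carbons C2, C9, C3 and C7.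

Two bonds break, and no new bond joins atoms that were apart. At one methylene end, C2-S4 breaks and C2-C9 rises to a double bond, so C2 keeps four bonds counted by order. The other methylene end reads likewise: C7-O6 breaks and C3-C7 rises to a double bond. Between these ends, C9-C3 drops to a single bond, and this bond becomes the middle link of the four-carbon chain. O6 stays on sulfur: O6-S4 rises to a double bond, so sulfur dioxide carries a double bond to each oxygen. S4 has four bonds by order in the ring, one to C2, one to O6 and two to the oxo oxygen, and four in sulfur dioxide, two to each oxygen. S4 is a stereocentre as drawn in the reactant, and in sulfur dioxide that stereocentre is gone. Of the six ring bonds as drawn, all six change: two break, three rise to double bonds and one drops to a single bond.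

What remains is the height of the saddle point between these structures. Each number in a solvent rests on single points at the gas-phase geometries, in electronic energy at B3LYP-D3(BJ)/def2-SVP, and is set against the gas phase; the barrier is counted from the minimum at the reactant end of the path; up to 0.5 kcal/mol counts as about the same. The calculation gives a barrier of 21.5 kcal/mol in the gas phase. In acetonitrile the conductor-like model lowers the barrier by 0.2 kcal/mol and SMD leaves it unchanged to the tenth of a kcal/mol: both count as about the same as in the gas phase. In toluene the conductor-like model lowers the barrier by 0.1 kcal/mol and SMD raises it by 0.1 kcal/mol: both count as about the same as in the gas phase. Between the two solvents in the conductor-like model the barrier differs by 0.1 kcal/mol, which counts as about the same. Charges are IAO charges. The labelled atoms are S4 and O6 with the carbons C2, C9, C3 and C7; at them C2-S4 and C7-O6 break, C2-C9, C3-C7 and O6-S4 rise to double bonds, and C9-C3 drops to a single bond. The labelled atoms bear 0.11 e more charge, whatever its sign, at the transition state than at the reactant end of the path. Of every 100 steps computed alike whose labelled atoms bear over 0.10 e more charge, signs aside, at the transition state, acetonitrile in the conductor-like model lowers the barrier in 64, leaves it about the same in 20 and raises it in 16: this step is one of the 20 with about the same barrier; in SMD acetonitrile leaves this step's barrier about the same.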